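`c1cncc([C:5]([CH:6]=[C:4]=[O:2])=[O:10])c1.[CH:8]#[CH:7]`

Bonds to make: O10-C8 and C4-C7, in `c1cncc([C:5]([CH:6]=[C:4]=[O:2])=[O:10])c1.[CH:8]#[CH:7]>>c1cncc(-[c:5]2[cH:6][c:4](=[O:2])[cH:7][cH:8][o:10]2)c1`. The step drawn here, read from left to right, is a [4+2] cycloaddition of an alpha-oxoketene with an alkyne to a 4H-pyran-4-one. No pair of bonded atoms comes apart entirely. On the left stand two molecules. In the alpha-oxoketene, C4 is the central carbon of the ketene unit, with O2 as its oxygen, and O10 is the oxygen of the ketone at C5. The other molecule is the bare alkyne, with one hydrogen each on C7 and C8. The alkyne carries no substituent, so C7 and C8 differ by their labels alone. On the right stands one molecule, a six-membered ring with one oxygen in it and a carbonyl group opposite that oxygen. O10, once a ketone oxygen, is now the ring oxygen, joined to C8 through the new bond. C4 takes on C7 through the other new bond. Reading the product in its Kekulé form, O10-C5 drops to a single bond. C6-C4 drops to a single bond as well. C5-C6 rises to a double bond. C8-C7, a triple bond in the alkyne, drops to a double bond. At the reacting atoms, the one substituent other than hydrogen is the pyridine ring on C5, joined through a carbon meta to the ring nitrogen. The two reaction energies told here are taken between the separate, relaxed molecules of the two sides, as the product side's energy less the reactant side's; the class is one in which two molecules become one; a single level serves throughout, B3LYP-D3(BJ)/def2-SVP in the gas phase, for geometries and harmonic frequencies too. In electronic energy the reaction energy is -63.9 kcal/mol, with zero-point energy -57.7 kcal/mol: this step's correction comes to +6.2 kcal/mol. Every vibration keeps some energy even at absolute zero, its zero-point energy; where two molecules join, part of their translation and rotation turns into new vibrations, which add to the product side's zero-point energy. For the 22,029 computed steps of whatever class in which two molecules become one, the largest with 28 non-hydrogen atoms, the median of the corrections is +4.5 kcal/mol and four in five fall between +3.4 kcal/mol and +5.6 kcal/mol; without a class to go by, the estimate is the electronic reaction energy plus 4.5 kcal/mol, give or take 1.1 kcal/mol. That count is mostly of cycloadditions, though, and a whole class of any kind can lie outside its margin. +5.6 kcal/mol is the median correction of 277 counted steps of this one class; four in five of them lie from +5.1 kcal/mol to +6.2 kcal/mol; this step lies at the upper end of that range. The finer rule puts the reaction energy with zero-point energy of a further step of the class at its electronic reaction energy plus 5.6 kcal/mol, margin 0.6 kcal/mol, that range's farthest reach from its median; a margin here is on the correction alone, not on the reaction energy's own accuracy. Worked on this step, the rule by the count of molecules gives -59.4 kcal/mol; computed: -57.7 kcal/mol; 1.7 kcal/mol apart, outside the count's margin of 1.1 kcal/mol. The class's rule, worked likewise: -63.9 kcal/mol plus 5.6 kcal/mol gives -58.3 kcal/mol, 0.6 kcal/mol from the computed -57.7 kcal/mol, inside the class's margin of 0.6 kcal/mol; here the class's rule comes nearer. On the same geometries the more reliable ωB97M-V/def2-TZVP gives this step an electronic reaction energy of -56.4 kcal/mol.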